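On seeing the structures, the forecaster thought that this ring would split into a conjugated diene and dinitrogen. It reasoned that dinitrogen would be an extremely stable fragment to release.

The reactant, `[CH:3]1=[CH:9][C@@H:2](c2ccncc2)[N:6]=[N:4][CH2:5]1`, is a six-membered ring with a pyridyl group on one of its carbons. C2 bears that pyridyl group, C5 is a methylene end, and N4 and N6 are joined by a double bond. Two bonds break, C2-N6 and C5-N4. C2-C9 rises to a double bond, C3-C5 rises to a double bond, N4-N6 rises to a triple bond, and C9-C3 drops to a single bond. The products are the diene `C=C/C=C\c1ccncc1` and dinitrogen, `N#N`.

The forecaster argued that the loss of dinitrogen would make the step strongly exergonic. It reasoned that conjugation of the new diene with the pyridyl ring would add further stabilization. The forecaster concluded that the transition state should be early and should resemble the reactant. The forecaster pictured the carbon-nitrogen bonds as only moderately stretched and the nitrogen-nitrogen bond as only partly shortened. The forecaster assumed that the pyridyl group would delocalize the partial radical or cationic character developing at C2 as its bond to nitrogen lengthened. The methylene end at C5 should receive no such help. The forecaster inferred that C2-N6 would be clearly the more advanced of the two breaking bonds, and it expected C5-N4 to lag. The forecaster judged the stabilization at C2 enough to lower the barrier somewhat relative to an unsubstituted ring.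

How high is the barrier, how long are the two breaking bonds at the transition state, and how far has the step come there? The energies that answer the first of these questions share one convention: barriers are counted from the reactant at its lowest located minimum; unless something else is named they are given in free energy (harmonic, 1 M), in the gas phase, at ωB97M-V/def2-TZVP//B3LYP-D3(BJ)/def2-SVP. For the step as a whole, the calculation arrives at a reaction energy in free energy (harmonic, 1 M) between the separate, relaxed molecules of the two sides at ωB97M-V/def2-TZVP//B3LYP-D3(BJ)/def2-SVP in the gas phase that comes to -51.7 kcal/mol. The climb itself is an 11.5 kcal/mol barrier in free energy (harmonic, 1 M) above the reactant at its lowest located minimum at ωB97M-V/def2-TZVP//B3LYP-D3(BJ)/def2-SVP in the gas phase. The blind forecast of 25.0 kcal/mol for the barrier in free energy (harmonic, 1 M) above the reactant at its lowest located minimum at ωB97M-V/def2-TZVP//B3LYP-D3(BJ)/def2-SVP in the gas phase came out 13.5 kcal/mol too high.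

The path runs in one stage, through a saddle point with a single imaginary frequency of 468i cm-1. The geometry can now be followed bond by bond. The computed path opens with C2-N6 at 1.53 Å at the reactant end of the path. The transition state then has C2-N6 at 1.97 Å at the transition state. The forecast of 2.25 Å for C2-N6 came out 0.28 Å too long.

At the methylene end, the path opens with C5-N4 at 1.50 Å at the reactant end of the path. The corresponding figure at the saddle point is C5-N4 at 1.71 Å at the transition state. The forecast of 1.95 Å for C5-N4 came out 0.24 Å too long.

Both bonds take part in the motion across the barrier. C2-N6 makes up 49% of the stretching of the two breaking bonds in the imaginary mode, and C5-N4 makes up 51% of the stretching of the two breaking bonds in the imaginary mode.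

The last question calls for a measure of bonding, and for what remains, the bond orders are of Wiberg's kind, in the IAO basis and the charges are IAO charges, at B3LYP-D3(BJ)/def2-SVP. The saddle point carries a bond order of 0.50 for C2-N6 at the transition state and a bond order of 0.68 for C5-N4. The other bonds in play appear there as a bond order of 1.26 for C2-C9, a bond order of 1.21 for C3-C5 and a bond order of 2.35 for N4-N6. Alongside them stands a bond order of 1.62 for C9-C3. Expressed as progress, C2-N6 has made 46% of its change in bond order, and C5-N4 has made 29% of its change in bond order. The two breaking bonds have made 37% of their change in bond order on average. The blind forecast that the transition state would be early holds: the saddle point is early.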